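Let me read the drawing before anything else. The reactant is `C=[CH:3][C:2]#[C:4]O`. C3 is a vinylic carbon. It carries H3, and on its other side sits a terminal methylene end. C2 is the neighbour of C3 and one end of the triple bond. C4 is the other end of the triple bond and bears the hydroxyl group. The product is `[H]/[O+]=[C-:4]\[CH:2]=[C:3]=C`. I compare the two drawings atom by atom. The former H3 now sits on C2. So C3-H3 breaks and C2-H3 forms. C3-C2 rises to a double bond, and C3 then stands in the middle of two cumulated double bonds. C4-C2 drops to a single bond, and the bond from C4 to the oxygen, as drawn, rises to a double bond. C4 keeps only two neighbours, C2 and the oxygen. The hydrogen moves between two carbons that are bonded to each other. At the saddle point H3, C3 and C2 make a ring of three atoms. C4 lies outside that ring.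

What would one say without a computer? The forecaster reasoned that turning the triple bond into a divalent carbon would cost a great deal of energy. It reasoned that the oxygen lone pair would give some of this back, though it thought the conjugation of the reactant would be lost. The forecaster concluded that the transition state should therefore be late. The forecaster judged that the bridged passage and the making of the divalent carbon should both feed into the barrier. The forecaster pictured the hydrogen bound to both carbons at the top, so it expected the two bonds to change together. The forecaster thought that such a migration should show no intermediate and should run in one stage.

Now I walk the path. I fix my conventions once: barriers are counted from the minimum at the reactant end of the path; unless something else is named they are given in electronic energy, in the gas phase, at B3LYP-D3(BJ)/def2-SVP. Also, bond orders are Wiberg bond orders in the IAO basis.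

I start near the reactant end and look at where H3 stands between its two carbons. There, 8% into the stretch of the path in which the bonds change, the electronic energy at B3LYP-D3(BJ)/def2-SVP in the gas phase stands at 39.3 kcal/mol above the minimum at the reactant end of the path; C2-H3 is 1.78 Å long (bond order 0.04), C3-H3 is 1.12 Å long (0.84).

Next I want the top. Where does it lie? I find that the transition state lies at 59% of the stretch of the path in which the bonds change. On its position, the blind forecast that the transition state would be late does not hold: judged by how far the bond changes have come, the transition state is central.

How high is it? The path's own top gives a barrier in electronic energy above the minimum at the reactant end of the path at B3LYP-D3(BJ)/def2-SVP in the gas phase that comes to 75.0 kcal/mol. A single point on the same geometry yields a barrier in electronic energy above the minimum at the reactant end of the path at ωB97M-V/def2-TZVP//B3LYP-D3(BJ)/def2-SVP in the gas phase that comes to 77.4 kcal/mol. For the height, the blind forecast of 65.0 kcal/mol for the barrier in electronic energy above the minimum at the reactant end of the path at B3LYP-D3(BJ)/def2-SVP in the gas phase came out 10.0 kcal/mol too low.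

Now the two bonds to hydrogen at the saddle point. I note that at the transition state, C3-H3 and C2-H3 are about equally far along. As to their sequence, the blind forecast that the two bonds would change together along the path is left without a verdict here.

I move on past the top, toward the product end, and look again at H3 and its two carbons. Here, 74% into the stretch of the path in which the bonds change, the electronic energy at B3LYP-D3(BJ)/def2-SVP in the gas phase stands at 70.1 kcal/mol above the minimum at the reactant end of the path; C2-H3 is 1.17 Å long (bond order 0.69), C3-H3 is 1.60 Å long (0.18).

One question is left, the form of the profile as a whole. The blind forecast that the path would run in one stage holds: the path runs in one stage.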